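Two bonds have to be made in `C[CH:3]=[N+:5]=[N-:8].C/[CH:9]=[CH:1]/C1CCC1>>C[C@@H:3]1[N:5]=[N:8][C@H:9](C)[C@H:1]1C1CCC1`: C3-C1 and N8-C9. C3-N5 drops to a single bond, and C1-C9 drops to a single bond. In the diazo compound `C[CH:3]=[N+:5]=[N-:8]`, C3 carries a methyl group and a hydrogen and is joined to N5, which bears the positive formal charge; N5 is joined to N8, which bears the negative one. In the alkene `C/[CH:9]=[CH:1]/C1CCC1`, drawn trans, C9 carries a methyl group and C1 a ring of four carbons. The two new bonds tie C3 to C1 and N8 to C9, with N5 standing between C3 and N8. The product `C[C@@H:3]1[N:5]=[N:8][C@H:9](C)[C@H:1]1C1CCC1` holds a ring of five atoms, with the four-carbon ring attached to it, and its atoms carry no formal charge. In it C3 bears the methyl group from the diazo compound, C9 keeps its methyl group, and N5 and N8 are drawn with a double bond between them.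

As drawn, from left to right, this step is a 1,3-dipolar cycloaddition of a diazo compound to an alkene.

The setting, unless another is named: electronic energy, B3LYP-D3(BJ)/def2-SVP, the gas phase, with a barrier measured from the complex of the two partners. Charges are IAO charges and bond orders are Wiberg bond orders in the IAO basis. The atoms to watch on the climb are C3 and C1, and N8 and C9. Once 27% of the stretch of the path in which the bonds change lies behind, the electronic energy at B3LYP-D3(BJ)/def2-SVP in the gas phase has come to 15.3 kcal/mol above the complex of the two partners; C3-C1 measures 2.38 Å (bond order 0.20), N8-C9 measures 2.40 Å (0.18).

Where on the path does the transition state lie for these four atoms? The transition state comes at 37% of the stretch of the path in which the bonds change.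

At the transition state C3, N5, N8, C9 and C1 form a ring of five atoms. How high is the barrier to this ring of C3, N5, N8, C9 and C1? The calculation finds a barrier that comes to 16.6 kcal/mol in electronic energy above the complex of the two partners at B3LYP-D3(BJ)/def2-SVP in the gas phase, with a barrier that comes to 18.8 kcal/mol in electronic energy above the complex of the two partners at ωB97M-V/def2-TZVP//B3LYP-D3(BJ)/def2-SVP in the gas phase beside it.

What share of their change in bond order have C3-C1 and N8-C9 made at the transition state? The two forming bonds have made 32% of their change in bond order at the transition state, on average: by that measure (under 40% early, over 60% late) it is early; where it lies on the way, in per cent of the stretch, is another measure. The path has a single stage.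

Now C3-C1 and N8-C9 once more, on the other side of the transition state. Once 49% of the stretch of the path in which the bonds change lies behind, the electronic energy at B3LYP-D3(BJ)/def2-SVP in the gas phase has come to 14.6 kcal/mol above the complex of the two partners; C3-C1 measures 2.12 Å (bond order 0.51), N8-C9 measures 2.18 Å (0.44).

The path goes on beyond the point at 49% of that stretch: the energy there is still 45.6 kcal/mol above the minimum at the product end of the path. The calculation gives a reaction energy that comes to -31.0 kcal/mol in electronic energy between the minima at the two ends of the path at B3LYP-D3(BJ)/def2-SVP in the gas phase. B3LYP-D3(BJ)/def2-SVP puts this step's reaction energy too high: on the same geometries ωB97M-V/def2-TZVP gives -38.8 kcal/mol.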